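Student: Given `Fc1ccccc1/[CH:3]=[S+:5]/[O-:6].CS[CH:8]=[CH2:4]>>CS[C@H:8]1[O:6][S:5][C@@H:3](c2ccccc2F)[CH2:4]1`, how high is the barrier, and how far does that number differ when the same saddle point is recalculated in other surroundings?

Tutor: Start with the bonds. Two have to form, C3-C4 and O6-C8, and nothing drawn breaks outright. C3-S5 drops to a single bond, and C4-C8 drops to a single bond. O6-S5 is drawn as a single bond on both sides.

Now read the partners. In the left-hand one, C3 carries one hydrogen and a phenyl ring with fluorine on the ring carbon next to the point of attachment, and C3 is doubly bonded to S5. S5 holds O6, and the drawing gives S5 a formal plus charge and O6 a formal minus charge. The right-hand partner is an alkene: C4 is its methylene end, and C8 carries one hydrogen and a methylthio group. The labels give the pairing: C3 meets C4, and O6 meets C8.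

Follow the atoms around the product: from C3 to C4, on to C8, across to O6, to S5 and back to C3, a ring of five atoms. In that drawn product the formal charges are gone, C3 still bears the fluorinated phenyl ring, and C3 and C8 are both stereocentres. Both new bonds belong to the same step, and one saddle point connects the complex of the two partners to the ring. At that saddle point the reacting atoms form a ring of five atoms, and its shape is endo.

Energies are electronic, at B3LYP-D3(BJ)/def2-SVP; the barrier is counted from the complex of the two partners; each number in a solvent rests on single points at the gas-phase geometries and is set against the gas phase; 0.5 kcal/mol or less counts as about the same. The calculation gives this step a barrier of 11.0 kcal/mol in the gas phase. In the conductor-like model acetonitrile leaves the barrier unchanged to the tenth of a kcal/mol and toluene leaves it unchanged to the tenth of a kcal/mol: both count as about the same as in the gas phase. The methylthio sulfur stands outside the ring as drawn, attached to C8. In SMD acetonitrile lowers the barrier by 0.4 kcal/mol and toluene lowers it by 0.3 kcal/mol: both count as about the same as in the gas phase. The conductor-like model and SMD lie within 0.5 kcal/mol of each other in the barrier, for each solvent. Charges are IAO charges. The labelled atoms as drawn are C3, C4, C8, S5 and O6, the five ring atoms of the product: at them C3-C4 and O6-C8 form, C3-S5 drops to a single bond, C4-C8 drops to a single bond, and O6-S5 is the single bond between S5 and O6. The labelled atoms bear 0.38 e less charge, whatever its sign, at the transition state than at the reactant end of the path. Take 100 steps computed alike whose labelled atoms bear over 0.10 e less charge, signs aside, at the transition state: acetonitrile in the conductor-like model lowers the barrier in 31 of them, leaves it about the same in 35 and raises it in 34; this step is among the 35 with about the same barrier; in SMD acetonitrile leaves this step's barrier about the same.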